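`N#Cc1ccc(-c2ccc([C:4]3=[CH:6][C:10](=[O:8])[C:3](=[O:1])[O:9]3)cc2)cc1`

On the five-membered ring of the reactant, a biphenyl group with a cyano group at the para position of its outer ring sits on C4, and a lone hydrogen sits next to it on C6. The step as drawn is `N#Cc1ccc(-c2ccc([C:4]3=[CH:6][C:10](=[O:8])[C:3](=[O:1])[O:9]3)cc2)cc1>>N#Cc1ccc(-c2ccc([C:4]([CH:6]=[C:10]=[O:8])=[O:9])cc2)cc1.[C-:3]#[O+:1]`. As drawn, from left to right, this step is a loss of carbon monoxide from a furan-2,3-dione to an alpha-oxoketene. The ring runs from C4 through C6, C10, C3 and O9 back to C4. It holds two adjacent carbonyl carbons: C10 bears O8 and C3 bears O1, each by a double bond. C3 is bonded to O9 and to C10, so this atom carries both bonds that are lost. C4 bears the aryl group, O9 and the double bond to C6. C6 bears its hydrogen and is joined to C10 by a single bond. Between reactant and products, two bonds break: O9-C3 and C3-C10. Both are bonds of C3, so this atom leaves the ring with O1 alone, and the ring opens into a chain. C3-O1 rises from a double bond to the triple bond of carbon monoxide, drawn with a formal negative charge on C3 and a formal positive charge on O1. In the organic product, O9 is bonded to C4 alone, and O9-C4 rises to a double bond, a ketone carbonyl next to the aryl group. C6-C4 drops to a single bond, and C10-C6 rises to a double bond. C6 keeps its hydrogen, and C10 now bears C6 and O8 alone, each by a double bond, as the ketene end of the chain. The cyano group and both benzene rings are drawn alike on both sides of the arrow. Both barriers are electronic energies in the gas phase, counted from the reactant at its lowest located minimum, on geometries from B3LYP-D3(BJ)/def2-SVP. -3.1 kcal/mol: by so much this step's barrier moves from B3LYP-D3(BJ)/def2-SVP, 28.2 kcal/mol, to B3LYP-D3(BJ)/def2-TZVP, 25.1 kcal/mol. Among the 219 steps of its class computed alike the median move is -3.4 kcal/mol; between -4.3 kcal/mol and -2.9 kcal/mol lie eight of ten: this step lies inside that span. The barrier at B3LYP-D3(BJ)/def2-SVP with the class's median added came within 0.9 kcal/mol of the barrier at B3LYP-D3(BJ)/def2-TZVP in eight of ten or more of these steps: allow for as much on a next step of the class. This step's own sum, 24.8 kcal/mol, misses its barrier at B3LYP-D3(BJ)/def2-TZVP by 0.3 kcal/mol: within the allowance.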